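Only the drawn structures, the bonds that change, the level and the medium lay before the forecast; no number of the calculation was in view, neither an energy nor a length. The reaction as drawn is `CC[C@H:4]1[O:3][C:2](=O)[C:9]1(C)C>>CC[CH:4]=[C:9](C)C.O=[C:2]=[O:3]`. As drawn, from left to right, this step is a loss of carbon dioxide from a beta-lactone ([2+2] cycloreversion to an alkene). The reactant `CC[C@H:4]1[O:3][C:2](=O)[C:9]1(C)C` contains a four-membered ring. Going round it, O3 is joined to the carbonyl carbon C2, C2 to C9, C9 to C4, and C4 back to O3. C9 bears two methyl groups, and C4 bears an ethyl group and one hydrogen. On the right of the arrow stand the alkene `CC[CH:4]=[C:9](C)C` and carbon dioxide `O=[C:2]=[O:3]`. Two bonds of the ring break, C9-C2 and C4-O3. C9-C4 rises to a double bond, and O3-C2 rises to a double bond in the carbon dioxide.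

The forecaster reasoned that the ring would come apart in one concerted event. It reasoned that the weaker carbon-oxygen bond would stretch well ahead of the carbon-carbon bond. It pictured a transition state with positive charge building on C4 and negative charge building on O3. The ethyl group on C4 should stabilise that positive charge. The two methyl groups on C9 should favour the departure, and the trisubstituted alkene should favour it as well. The forecaster argued that the loss of the four-membered ring and the formation of carbon dioxide would make the step strongly exothermic. The forecaster expected a barrier typical of thermally accessible lactones with alkyl groups. It judged that the exothermic character would keep the lagging carbon-carbon bond near its reactant geometry, and that the leading carbon-oxygen bond would already be quite extended. The forecaster concluded that C4-O3 would be strongly elongated at the transition state and that C9-C2 would be stretched by a smaller amount. The forecaster concluded that the transition state would be central overall.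

The geometry comes first. The optimised ring has C9-C2 at 1.54 Å at the reactant end of the path and C4-O3 at 1.47 Å. Then comes C9-C2 at 1.78 Å at the transition state. The forecast of 1.90 Å for C9-C2 is 0.12 Å longer than the calculated value and counts as a hit. For the other breaking bond the calculation has C4-O3 at 2.16 Å. The forecast of 2.20 Å for C4-O3 is 0.04 Å longer than the calculated value and counts as a hit.

Energies are the next question. The level is PBE0-D3(BJ)/def2-SVP//B3LYP-D3(BJ)/def2-SVP in the gas phase and the energies are given in enthalpy, unless something else is named; a barrier is counted from the minimum at the reactant end of the path. Over the whole step the calculation gives a reaction energy of -6.7 kcal/mol in enthalpy between the minima at the two ends of the path at PBE0-D3(BJ)/def2-SVP//B3LYP-D3(BJ)/def2-SVP in the gas phase. The climb out of the ring comes out as a barrier of 37.7 kcal/mol in enthalpy above the minimum at the reactant end of the path at PBE0-D3(BJ)/def2-SVP//B3LYP-D3(BJ)/def2-SVP in the gas phase. The blind forecast of 33.0 kcal/mol for the barrier in enthalpy above the minimum at the reactant end of the path at PBE0-D3(BJ)/def2-SVP//B3LYP-D3(BJ)/def2-SVP in the gas phase lies 4.7 kcal/mol under the calculated value.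

What remains is how far each bond has come on the way to the saddle point. By bond order is meant the Wiberg bond order in the IAO basis, by charge the IAO charge, at B3LYP-D3(BJ)/def2-SVP. The bond order of C9-C2 at the transition state, 0.55, is larger than that of C4-O3, 0.19. The other two bonds of the step stand with a bond order of 1.23 for C9-C4 at the transition state and a bond order of 1.48 for O3-C2. C9-C2 has made 40% of its change in bond order, and C4-O3 has made 79% of its change in bond order. The path runs in one stage, and at the transition state, C4-O3 is further along than C9-C2. On average the two breaking bonds stand at 59% of their change in bond order at the transition state. The blind forecast that the transition state would be central holds: this is a central transition state.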